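Looking at `C[C:4]([O:6][C@H:2](c1ccco1)[CH:1]=[CH2:7])=[NH:9]>>C[C:4](=[O:6])[NH:9][CH2:7]/[CH:1]=[CH:2]/c1ccco1`, the forecaster pictured six atoms in a cyclic array, with an imidate expected to become a much more stable amide.

The step drawn here, read from left to right, is a [3,3]-sigmatropic rearrangement of an allylic imidate to an amide (the Overman type).

What can be read off the drawing alone? N9-C7 forms and O6-C2 breaks, C4-O6 rises to a double bond, and C1-C7 drops to a single bond. A furan ring is bonded to C2, and a methyl group is bonded to C4. That leaves three things to be known: how long N9-C7 and O6-C2 are at the saddle point, how high that point lies, and how far each bond has come when the path reaches it.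

The forecaster reasoned that the furyl group on C2 would stabilise positive charge as O6-C2 lengthened. The forecaster argued that a barrier should remain in the absence of a catalyst, and that the furyl group should bring it down relative to an unsubstituted allylic imidate. The forecaster judged that N9-C7 and O6-C2 should both be stretched to comparable lengths at the saddle point. The forecaster concluded that the transition state should stand balanced between reactant and product, with neither bond strongly formed or wholly gone.

What does the structure at the top of the path look like? The calculation finds a chair: the six reacting atoms form a ring lying roughly as in the chair form of cyclohexane. Begin with the bond that breaks. The optimised structures show O6-C2 measuring 1.45 Å at the reactant end of the path, and then O6-C2 measuring 1.99 Å at the transition state. The forecast of 2.15 Å for O6-C2 proved 0.16 Å too long.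

Now the bond that forms. The computed path sets N9-C7 measuring 1.44 Å at the product end of the path beside N9-C7 measuring 2.33 Å at the transition state. The forecast of 2.25 Å for N9-C7 proved 0.08 Å too short, which counts as a hit. Still, the lengths of N9-C7 and O6-C2 at the saddle point, forecast to be comparable, lie further apart than the forecaster expected.

How high does that structure lie? Any answer needs its convention stated: the setting, unless another is named: electronic energy, ωB97M-V/def2-TZVP//B3LYP-D3(BJ)/def2-SVP, the gas phase, with a barrier measured from the minimum at the reactant end of the path. What separates the two ends of the path? The calculation gives a -20.1 kcal/mol reaction energy in electronic energy between the minima at the two ends of the path at ωB97M-V/def2-TZVP//B3LYP-D3(BJ)/def2-SVP in the gas phase. Does a surrounding medium change the height of the saddle point? At B3LYP-D3(BJ)/def2-SVP, in electronic energy, a conductor-like polarizable continuum model of toluene in place of the gas phase lowers the barrier, counted from the reactant at its lowest located minimum, by 2.1 kcal/mol. For a second medium, at B3LYP-D3(BJ)/def2-SVP, in electronic energy, a conductor-like polarizable continuum model of acetonitrile in place of the gas phase lowers the barrier, counted from the reactant at its lowest located minimum, by 4.0 kcal/mol. Now the climb itself: keeping the structures of the saddle point and of the minima on both sides as B3LYP-D3(BJ)/def2-SVP gave them, the barrier in electronic energy above the minimum at the reactant end of the path in the gas phase is 30.7 kcal/mol at B3LYP-D3(BJ)/def2-SVP, 29.5 kcal/mol at B3LYP-D3(BJ)/6-31G(d), 40.0 kcal/mol at M06-2X/6-31G(d), 32.7 kcal/mol at PBE0-D3(BJ)/def2-TZVP and 37.6 kcal/mol at ωB97M-V/def2-TZVP. The blind forecast of 26.0 kcal/mol for the barrier in electronic energy above the minimum at the reactant end of the path at ωB97M-V/def2-TZVP//B3LYP-D3(BJ)/def2-SVP in the gas phase proved 11.6 kcal/mol too low.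

The remaining question is how far each bond has come at the saddle point, and lengths alone cannot answer it. A scale is needed: charges are IAO charges and bond orders are Wiberg bond orders in the IAO basis, at B3LYP-D3(BJ)/def2-SVP. The two bonds drawn as forming and breaking appear as N9-C7 with a bond order of 0.23 at the transition state and O6-C2 with a bond order of 0.36. The two bonds on their way to double bonds appear as C4-O6 with a bond order of 1.33 and C2-C1 with a bond order of 1.30. The two on their way to single bonds appear as N9-C4 with a bond order of 1.57 and C1-C7 with a bond order of 1.62.

Expressed as progress, N9-C7 has made 23% of its change in bond order, and O6-C2 has made 59% of its change in bond order. What of the sequence? Along the path O6-C2 changes before N9-C7. Is there an intermediate stage to look for? Along the path the bonds change in one stage. And the two bonds as a pair? On average the two forming and breaking bonds stand at 41% of their change in bond order at the transition state. The blind forecast that the transition state would be central holds: the saddle point is central.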